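`COC(=O)[C:1](S(C)(=O)=O)=[N+:3]=[N-:2].Cl[C:4]#[CH:6]`

Student: How high is the barrier for this step, and how much does that number depend on the level of theory?

Tutor: The bonds to be made are C1-C4 and N2-C6, in the step `COC(=O)[C:1](S(C)(=O)=O)=[N+:3]=[N-:2].Cl[C:4]#[CH:6]>>COC(=O)[C@:1]1(S(C)(=O)=O)[N:3]=[N:2][CH:6]=[C:4]1Cl`. As drawn, no bond breaks. Look at what the structures ask for. C1 carries the ester group and the methylsulfonyl group and is joined to N3, and N3 is joined to the end nitrogen N2. On the other partner, C4 carries the chlorine and C6 carries the hydrogen. When C1 bonds to C4 and N2 bonds to C6, a five-membered ring closes. C1-N3 drops to a single bond. C4-C6, drawn triple in the alkyne, is drawn double in the ring.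

As drawn, from left to right, this step is a 1,3-dipolar cycloaddition of a diazo compound to an alkyne.

The saddle point and the minima on both sides were optimised at B3LYP-D3(BJ)/def2-SVP, and every other level here is a single point on those structures. At the saddle point the reacting atoms form a ring of five atoms. Its shape is s-trans: the non-reacting carbonyl group on C1 has its oxygen on the side of its bond to C1 away from the double bond C1-N3.

Three questions are open now. How high is the barrier at the level of the optimisation? What do the other two levels give? How far does each of them lie from that reference?

Here the level is B3LYP-D3(BJ)/def2-SVP in the gas phase, energies are told in electronic energy and a barrier is measured from the separated molecules, save where something else is named. The optimisation level itself yields a 16.3 kcal/mol barrier at B3LYP-D3(BJ)/def2-SVP in the gas phase, in electronic energy, above the separated molecules. The next single point yields a 21.2 kcal/mol barrier at M06-2X/6-311+G(d,p)//B3LYP-D3(BJ)/def2-SVP in the gas phase, in electronic energy, above the separated molecules. The remaining one yields a 26.2 kcal/mol barrier at ωB97X-D/def2-TZVP//B3LYP-D3(BJ)/def2-SVP in the gas phase, in electronic energy, above the separated molecules.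

Now the whole step, from the two reactants to the ring. Its energy at the optimisation level is a -53.4 kcal/mol reaction energy at B3LYP-D3(BJ)/def2-SVP in the gas phase, in electronic energy, between the separate, relaxed molecules of the two sides. The next single point brings a -50.5 kcal/mol reaction energy at M06-2X/6-311+G(d,p)//B3LYP-D3(BJ)/def2-SVP in the gas phase, in electronic energy, between the separate, relaxed molecules of the two sides. The remaining one brings a -46.8 kcal/mol reaction energy at ωB97X-D/def2-TZVP//B3LYP-D3(BJ)/def2-SVP in the gas phase, in electronic energy, between the separate, relaxed molecules of the two sides.

Back to the barrier, then, and to the distance of each level from the reference, in the same order. With B3LYP-D3(BJ)/def2-SVP as the reference, M06-2X/6-311+G(d,p)//B3LYP-D3(BJ)/def2-SVP gives a barrier, counted from the separated molecules, that is 4.9 kcal/mol higher, in electronic energy in the gas phase. For the remaining level, with B3LYP-D3(BJ)/def2-SVP as the reference, ωB97X-D/def2-TZVP//B3LYP-D3(BJ)/def2-SVP gives a barrier, counted from the separated molecules, that is 9.9 kcal/mol higher, in electronic energy in the gas phase.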